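For the step `[CH:8]#[N+:7][NH-:3].c1cc([C:1]#[CH:2])ccn1>>c1cc(-[c:1]2[cH:8][n:7][nH:3][cH:2]2)ccn1`, how far does the barrier differ from level to level at one and the same saddle point?

The smaller partner is a chain of three heavy atoms. C8 carries one hydrogen and a triple bond to N7, N7 bears the formal positive charge, and N3 bears one hydrogen and the formal negative charge. In the other partner, C2 is the terminal alkyne carbon with its hydrogen, and C1 carries the pyridine ring, attached at the ring carbon across from the ring nitrogen. C8-C1 forms as a new bond, N3-C2 forms as a second new bond, and a five-membered ring closes, with the pyridine ring on C1.

The step drawn here, read from left to right, is a 1,3-dipolar cycloaddition of a nitrile imine to an alkyne.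

At the saddle point the reacting atoms form a ring of five atoms. The saddle point and the minima on both sides were optimised at B3LYP-D3(BJ)/def2-SVP, and every other level is a single point on those geometries. What does each of the other levels do to the barrier, and how high is the barrier at each? Energies are given in electronic energy at B3LYP-D3(BJ)/def2-SVP in the gas phase, unless something else is named, and a barrier is counted from the separated molecules.

Take the levels by name, one functional after the other. Set against B3LYP-D3(BJ)/def2-SVP, B3LYP/6-31G(d)//B3LYP-D3(BJ)/def2-SVP raises the barrier, counted from the separated molecules, by 4.0 kcal/mol, both in electronic energy in the gas phase. A change of functional and basis set comes next, and set against B3LYP-D3(BJ)/def2-SVP, M06-2X/6-311+G(d,p)//B3LYP-D3(BJ)/def2-SVP raises the barrier, counted from the separated molecules, by 2.0 kcal/mol, both in electronic energy in the gas phase. Then comes a change of basis set, and set against B3LYP-D3(BJ)/def2-SVP, M06-2X/def2-TZVP//B3LYP-D3(BJ)/def2-SVP raises the barrier, counted from the separated molecules, by 3.9 kcal/mol, both in electronic energy in the gas phase.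

Now the barriers themselves, in the same order of levels. The level of the optimisation has a barrier of 6.2 kcal/mol at B3LYP-D3(BJ)/def2-SVP in the gas phase, in electronic energy, above the separated molecules. The first single point yields a barrier of 10.2 kcal/mol at B3LYP/6-31G(d)//B3LYP-D3(BJ)/def2-SVP in the gas phase, in electronic energy, above the separated molecules. The second shows a barrier of 8.2 kcal/mol at M06-2X/6-311+G(d,p)//B3LYP-D3(BJ)/def2-SVP in the gas phase, in electronic energy, above the separated molecules. The third comes to a barrier of 10.1 kcal/mol at M06-2X/def2-TZVP//B3LYP-D3(BJ)/def2-SVP in the gas phase, in electronic energy, above the separated molecules.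

What energy separates the two sides of the step? The level of the optimisation has a -110.5 kcal/mol reaction energy at B3LYP-D3(BJ)/def2-SVP in the gas phase, in electronic energy, between the separate, relaxed molecules of the two sides. The first single point yields a -105.7 kcal/mol reaction energy at B3LYP/6-31G(d)//B3LYP-D3(BJ)/def2-SVP in the gas phase, in electronic energy, between the separate, relaxed molecules of the two sides. The second shows a -110.5 kcal/mol reaction energy at M06-2X/6-311+G(d,p)//B3LYP-D3(BJ)/def2-SVP in the gas phase, in electronic energy, between the separate, relaxed molecules of the two sides. The third comes to a -108.6 kcal/mol reaction energy at M06-2X/def2-TZVP//B3LYP-D3(BJ)/def2-SVP in the gas phase, in electronic energy, between the separate, relaxed molecules of the two sides.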